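Which number is "the barrier" of this step, when one saddle point can be quoted in so many ways?

Let us begin with what is drawn: `C[S:2]Cc1ccccc1F.C[CH2:5][Br:1]>>C[S@@+:2](Cc1ccccc1F)[CH2:5]C.[Br-:1]`. On the left, S2 carries a methyl group and a benzyl group, and the ring of that benzyl group has a fluorine on the carbon next to the one holding the methylene. C5 is a methylene carbon that carries a methyl group and Br1. As drawn, from left to right, this step is a bimolecular alkylation of a sulfide by an alkyl halide to a sulfonium salt. The bond S2-C5 forms and C5-Br1 breaks, so two neutral molecules end as a cation and a bromide anion.

What would one expect from these structures alone? The forecaster reasoned that the sulfur should be a good nucleophile toward a primary bromide. The forecaster expected the ring fluorine to dampen the sulfur slightly, since its pull would have to pass through a methylene. It thought that the methyl group on C5 would raise the climb a little above that of a methyl halide. Bromide should remain a good leaving group. For the far end of the step, the forecaster assumed that the polar continuum would stabilise bromide well. It reasoned that the new carbon-sulfur bond set against the lost carbon-bromine bond should leave a mild exothermicity.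

Now for a first energy, with one convention settled: unless something else is named, an energy here is an electronic energy at ωB97M-V/def2-TZVP on geometries from B3LYP-D3(BJ)/ma-def2-SVP (with p functions on hydrogen) in a conductor-like polarizable continuum model of acetonitrile, and a barrier is counted from the separated molecules; the geometries were optimised in that medium too. For the saddle point of this step, the calculation gives a barrier in electronic energy above the separated molecules at ωB97M-V/def2-TZVP//B3LYP-D3(BJ)/ma-def2-SVP (with p functions on hydrogen) in a conductor-like polarizable continuum model of acetonitrile that comes to 18.6 kcal/mol. The blind forecast of 22.0 kcal/mol for the barrier in electronic energy above the separated molecules at ωB97M-V/def2-TZVP//B3LYP-D3(BJ)/ma-def2-SVP (with p functions on hydrogen) in a conductor-like polarizable continuum model of acetonitrile lies 3.4 kcal/mol over the calculated value.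

That is one saddle point in one kind of energy, and your question really begins here. We can take the other kinds in turn, starting from this bare electronic value. Zero-point energy is the first addition. Going from electronic energy to electronic energy with zero-point energy at B3LYP-D3(BJ)/ma-def2-SVP (with p functions on hydrogen) in a conductor-like polarizable continuum model of acetonitrile moves the barrier, counted from the separated molecules, by 0.1 kcal/mol, which counts as about the same. Enthalpy is next, and there the step shows a barrier in enthalpy above the separated molecules at ωB97M-V/def2-TZVP//B3LYP-D3(BJ)/ma-def2-SVP (with p functions on hydrogen) in a conductor-like polarizable continuum model of acetonitrile that comes to 19.0 kcal/mol.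

Free energy comes after that. In the harmonic treatment, the step has a barrier in free energy (harmonic, 1 atm) above the separated molecules at ωB97M-V/def2-TZVP//B3LYP-D3(BJ)/ma-def2-SVP (with p functions on hydrogen) in a conductor-like polarizable continuum model of acetonitrile that comes to 29.4 kcal/mol. Seen as a shift, going from electronic energy to free energy (harmonic, 1 atm) at B3LYP-D3(BJ)/ma-def2-SVP (with p functions on hydrogen) in a conductor-like polarizable continuum model of acetonitrile raises the barrier, counted from the separated molecules, by 10.8 kcal/mol. The low modes can be handled differently, and the treatment after Grimme leads to a barrier in free energy (low modes after Grimme, 1 atm) above the separated molecules at ωB97M-V/def2-TZVP//B3LYP-D3(BJ)/ma-def2-SVP (with p functions on hydrogen) in a conductor-like polarizable continuum model of acetonitrile that comes to 30.9 kcal/mol.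

One choice remains. The standard state of a free energy says at which pressure or concentration each species is taken to be present. With the molar standard state, the harmonic treatment yields a barrier in free energy (harmonic, 1 M) above the separated molecules at ωB97M-V/def2-TZVP//B3LYP-D3(BJ)/ma-def2-SVP (with p functions on hydrogen) in a conductor-like polarizable continuum model of acetonitrile that comes to 27.6 kcal/mol. Keeping that molar state and taking the low modes after Grimme, we reach a barrier in free energy (low modes after Grimme, 1 M) above the separated molecules at ωB97M-V/def2-TZVP//B3LYP-D3(BJ)/ma-def2-SVP (with p functions on hydrogen) in a conductor-like polarizable continuum model of acetonitrile that comes to 29.0 kcal/mol.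

So whenever you quote this barrier, name its kind of energy and its standard state along with it. Last comes the question of where the step leads. The path shows a reaction energy in electronic energy between the minima at the two ends of the path at B3LYP-D3(BJ)/ma-def2-SVP (with p functions on hydrogen) in a conductor-like polarizable continuum model of acetonitrile that comes to -7.8 kcal/mol. It also shows a reaction energy in electronic energy between the minima at the two ends of the path at ωB97M-V/def2-TZVP//B3LYP-D3(BJ)/ma-def2-SVP (with p functions on hydrogen) in a conductor-like polarizable continuum model of acetonitrile that comes to -8.0 kcal/mol. The step has a reaction energy in electronic energy between the separate, relaxed molecules of the two sides at ωB97M-V/def2-TZVP//B3LYP-D3(BJ)/ma-def2-SVP (with p functions on hydrogen) in a conductor-like polarizable continuum model of acetonitrile that comes to -6.3 kcal/mol. The blind forecast of -5.0 kcal/mol for the reaction energy in electronic energy between the separate, relaxed molecules of the two sides at ωB97M-V/def2-TZVP//B3LYP-D3(BJ)/ma-def2-SVP (with p functions on hydrogen) in a conductor-like polarizable continuum model of acetonitrile lies 1.3 kcal/mol over the calculated value and counts as a hit.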